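`O=c1o[cH:5][cH:8][cH:1][cH:4]1.CC(=O)O[CH:6]=[CH2:3]>>CC(=O)O[C@H:6]1[C@@H:4]2C(=O)O[C@@H:5]([CH:8]=[CH:1]2)[CH2:3]1`

`O=c1o[cH:5][cH:8][cH:1][cH:4]1.Cc1ccc([CH:6]=[CH2:3])cc1>>Cc1ccc([C@H:6]2[C@@H:4]3C(=O)O[C@@H:5]([CH:8]=[CH:1]3)[CH2:3]2)cc1`

Each of the two reactions drawn here, read from left to right, is a Diels-Alder reaction of a 2-pyrone with an alkene.

The single change between the two structures is the group on C6 of the alkene: the acetoxy member carries an acetoxy group there, joined to C6 through its ester oxygen, and the 4-methylphenyl member carries a 4-methylphenyl ring, joined to C6 through a ring carbon. C6 gains a bond in the reaction, which places the changed group directly on a reacting atom. The other alkene carbon, C3, is a methylene end in both members. The pyrone partner is the same in both: a six-membered ring of five carbons and one oxygen, with a carbonyl carbon bonded to the ring oxygen and to C4. From C4 the ring runs through C1 and C8 to C5, which is bonded to the ring oxygen. These four carbons make up the diene. Two bonds form in each reaction: C4-C6 and C5-C3. C6-C3 drops to a single bond, as do C4-C1 and C8-C5, and C1-C8 rises to a double bond. Each product is a bridged bicycle with C4 and C5 as bridgeheads, linked by the lactone bridge of carbonyl carbon and oxygen, by C1 and C8, and by C6 and C3. The acetoxy or 4-methylphenyl group stands on C6, which is bonded to bridgehead C4.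

One set of geometries, from B3LYP-D3(BJ)/def2-SVP, serves both levels; gaps of 1.0 kcal/mol or less are left uncalled; all barriers here are electronic energies in the gas phase; for either member a barrier is the height above the separated molecules.

The acetoxy member comes to a barrier of 25.7 kcal/mol at B3LYP/def2-SVP, the 4-methylphenyl member to one of 24.3 kcal/mol; the gap is 1.4 kcal/mol, and the lower barrier is the 4-methylphenyl member's.

At B3LYP-D3(BJ)/def2-SVP one finds a barrier of 16.0 kcal/mol for the acetoxy member and of 13.3 kcal/mol for the 4-methylphenyl member; the 4-methylphenyl member's is the lower by 2.7 kcal/mol.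

Between B3LYP/def2-SVP and B3LYP-D3(BJ)/def2-SVP the two barriers move by -9.7 kcal/mol (the acetoxy member) and -11.0 kcal/mol (the 4-methylphenyl member); the gap between the two, counted as the 4-methylphenyl member's barrier less the acetoxy member's, changes from -1.4 kcal/mol to -2.7 kcal/mol, by 1.3 kcal/mol.

For the 178 pairs counted in this class, which 125 reactions make up, 11.0 kcal/mol is the median size of a barrier's move and 0.8 kcal/mol that of a gap's; eight of ten gaps move by 1.4 kcal/mol or less; where the gap is called at B3LYP/def2-SVP, in 122 pairs, the order holds at B3LYP-D3(BJ)/def2-SVP in 107, turns in 1 and is too close to call in 14; the count takes in this pair too.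

As for a further pair of this class, what the gap is at B3LYP/def2-SVP serves as the estimate at B3LYP-D3(BJ)/def2-SVP, and eight of ten stay within 1.4 kcal/mol of that; a single barrier is another matter: its median move, 11.0 kcal/mol, is at least twice the gap's, 0.8 kcal/mol; how true either level is lies outside these numbers.

With 1.3 kcal/mol, the move of this pair's gap lies within the allowance of 1.4 kcal/mol; the 4-methylphenyl member has the lower barrier at B3LYP/def2-SVP and at B3LYP-D3(BJ)/def2-SVP alike: the order holds.

How often such an estimate holds was counted on some computed cases of the class; for further cases it may hold less often.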